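Before anything is claimed, what do the drawings themselves say? In `C/[N+:5]([CH2-:3])=[CH:4]\C#N.FC(F)(F)[C:8]#[CH:2]>>C[N:5]1[CH2:3][CH:2]=[C:8](C(F)(F)F)[C@@H:4]1C#N` the ylide carries a cyano group on C4 and a methyl group on N5, while C3 is an unsubstituted methylene end. On the alkyne, C2 bears a hydrogen and C8 bears the group that varies: trifluoromethyl in one member, methyl in the other. C4-C8 and C3-C2 are the two bonds that form. The varied group stands directly on C8, an atom that gains a bond.

What should that swap do? The forecaster reasoned that the ylide would act as the nucleophilic partner, and that the alkyne would control the barrier through how low its empty orbital lay. It expected a methyl group to raise that orbital and make a poor partner. The forecaster argued that a trifluoromethyl group would lower the orbital and polarize the triple bond. The forecaster concluded that the trifluoromethyl member would have the lower barrier. The forecaster guessed a figure for the gap as well.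

Energies are given in electronic energy at ωB97M-V/def2-TZVP//B3LYP-D3(BJ)/def2-SVP in the gas phase, unless something else is named, and a barrier is counted from the separated molecules. The blind forecast that the trifluoromethyl member would have the lower barrier holds: the barrier in electronic energy above the separated molecules at ωB97M-V/def2-TZVP//B3LYP-D3(BJ)/def2-SVP in the gas phase for the trifluoromethyl member, -1.7 kcal/mol, is lower than that for the methyl member, 3.3 kcal/mol. On the size of the gap, the blind forecast of 5.0 kcal/mol for the gap by which the trifluoromethyl member would lie below the other, both barriers taken in electronic energy above the separated molecules at ωB97M-V/def2-TZVP//B3LYP-D3(BJ)/def2-SVP in the gas phase, came out exactly right, which counts as a hit. The barrier in electronic energy above the separated molecules at ωB97M-V/def2-TZVP//B3LYP-D3(BJ)/def2-SVP in the gas phase of the methyl member lies 5.0 kcal/mol above that of the trifluoromethyl member. What does the method behind the geometries give for the same pair? The barrier in electronic energy above the separated molecules at B3LYP-D3(BJ)/def2-SVP in the gas phase for the methyl member, 0.6 kcal/mol, is higher than that for the trifluoromethyl member, -4.2 kcal/mol. And where does each step end? The reaction energy in electronic energy between the separate, relaxed molecules of the two sides at ωB97M-V/def2-TZVP//B3LYP-D3(BJ)/def2-SVP in the gas phase for the methyl member, -77.0 kcal/mol, is higher than that for the trifluoromethyl member, -83.4 kcal/mol.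

The transition states still have to be examined, bond by bond and atom by atom. For that, by bond order is meant the Wiberg bond order in the IAO basis, by charge the IAO charge, at B3LYP-D3(BJ)/def2-SVP. Where on the path do they stand? The transition state is early in both members. The bond at the atom bearing the varied group is C4-C8. How far has it come? The share of its change in bond order that C4-C8 has made at the transition state of the methyl member, 20%, is larger than that at the transition state of the trifluoromethyl member, 14%. What of C3-C2, at the carbon bearing the hydrogen? The share of its change in bond order that C3-C2 has made at the transition state of the trifluoromethyl member, 17%, is smaller than that at the transition state of the methyl member, 26%. Are the two new bonds matched in the trifluoromethyl member? C3-C2 and C4-C8 are about equally far along at the transition state of the trifluoromethyl member.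

That leaves the charges on the four reacting carbons, taken one at a time. At C4, which bears the cyano group, the charge on C4 at the transition state of the trifluoromethyl member, -0.20 e, and that at the transition state of the methyl member, -0.20 e, are about the same. At C3, the methylene end, the charge on C3 at the transition state of the methyl member, -0.22 e, is more positive than that at the transition state of the trifluoromethyl member, -0.25 e. At C8, which bears the varied group, the charge on C8 at the transition state of the trifluoromethyl member, -0.12 e, is more negative than that at the transition state of the methyl member, -0.03 e. At C2, the carbon with the hydrogen, the charge on C2 at the transition state of the methyl member, -0.27 e, is more negative than that at the transition state of the trifluoromethyl member, -0.19 e. Does the charge on C2 at the transition state go along with the barrier in this pair?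

In this pair the lower barrier in electronic energy above the separated molecules at ωB97M-V/def2-TZVP//B3LYP-D3(BJ)/def2-SVP in the gas phase goes with the less negative charge on C2 at the transition state.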